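In `C[CH2:2][C:5]Cl>>C/[CH:2]=[CH:5]/Cl`, the bond to be made is H2-C5 and the bond to be broken is H2-C2. As drawn, from left to right, this step is a 1,2-shift of hydrogen in a singlet carbene.

The reactant `C[CH2:2][C:5]Cl` is an open chain of three carbons with one chlorine and five hydrogens, and no atom in it carries a formal charge as drawn. Its end carbon, C5, is the carbene centre: it is bonded to two atoms alone, C2 and the chlorine, and it bears no hydrogen. The neighbouring carbon, C2, has four single bonds: one to C5, one to the methyl group, one to H2 and one to a second hydrogen, which has no label. The atom that changes its partner is H2, which starts on C2 and ends on C5, the carbon directly bonded to it. The second hydrogen on C2 keeps its place, the methyl group stays on C2, and the chlorine stays on C5. No bond of the carbon skeleton breaks, and the three carbons remain in the same sequence. Reactant and product are therefore isomers.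

The product is `C/[CH:2]=[CH:5]/Cl`, an alkene with a vinylic chlorine. Its new features are the H2-C5 bond and the link between the two reacting carbons, as C2-C5 rises to a double bond. C5 now bears the chlorine and the former H2; C2 bears the methyl group and one hydrogen. As drawn, the methyl group and the chlorine stand on opposite sides of that double bond.

On geometries from B3LYP-D3(BJ)/def2-SVP throughout: electronic energies in the gas phase, with barriers from the reactant at its lowest located minimum. -0.2 kcal/mol: by so much this step's barrier moves from B3LYP-D3(BJ)/def2-SVP, 10.0 kcal/mol, to B3LYP-D3(BJ)/def2-TZVP, 9.8 kcal/mol. The class's own record, 117 steps computed alike: a median move of +1.0 kcal/mol, eight of ten from +0.3 kcal/mol to +1.8 kcal/mol: this step lies under the lower end of that span. Add the class's median to a barrier at B3LYP-D3(BJ)/def2-SVP: in eight of ten or more of these steps the sum lay within 0.8 kcal/mol of the barrier at B3LYP-D3(BJ)/def2-TZVP; on a next step of the class allow for as much. For this step the sum is 11.0 kcal/mol and the barrier at B3LYP-D3(BJ)/def2-TZVP 9.8 kcal/mol: 1.2 kcal/mol apart, outside the allowance; without the median added the miss is 0.2 kcal/mol; this step is one of the 117 steps counted.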